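Question: which bonds have to be made and broken in `C[C:9]1=[C:4](C)[C@@H:3](c2cccnc2)[C:8]1=O>>C[C:9](/[C:4](C)=[CH:3]/c1cccnc1)=[C:8]=O`, and what does the calculation give for this step and for a further step of its class?

As drawn, from left to right, this step is an electrocyclic ring opening of a cyclobutenone to a vinylketene.

C8-C3 breaks, and no two atoms that stand apart in the reactant are joined in the product. The reactant `C[C:9]1=[C:4](C)[C@@H:3](c2cccnc2)[C:8]1=O` is a four-membered ring of C8, C9, C4 and C3, with a carbonyl group at C8 and a double bond between C9 and C4. The product `C[C:9](=[C:8]=O)/[C:4](C)=[CH:3]/c1cccnc1` is an open chain that ends in a ketene group, in which C8 carries the oxygen. C8-C9 rises to a double bond. C4-C3 also rises to a double bond, and C9-C4 drops to a single bond. C9 and C4 each carry a methyl group. C3 carries a hydrogen and a pyridine ring, attached through a ring carbon that has one carbon between it and the ring nitrogen. In the reactant C3 is a stereocentre; in the product it is an alkene carbon, drawn with the pyridine ring trans to C9 across C4-C3.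

The energies are electronic, in the gas phase; only the level of the energy changes: the geometries are those of B3LYP-D3(BJ)/def2-SVP; each reaction energy is taken between the minima at the two ends of the path. The reaction energy of this step is 4.3 kcal/mol at B3LYP-D3(BJ)/def2-SVP, 2.2 kcal/mol at B3LYP-D3(BJ)/def2-TZVP: the reaction energy shifts by -2.1 kcal/mol. In this class, with 127 steps counted, shifts run from -2.2 kcal/mol to -1.0 kcal/mol in eight cases of ten, with a median of -1.7 kcal/mol; this step, one of those counted, lies inside that span. On a further step of the class, the estimate of the reaction energy at B3LYP-D3(BJ)/def2-TZVP is the value at B3LYP-D3(BJ)/def2-SVP less 1.7 kcal/mol; the margin is 0.7 kcal/mol (how far the span above reaches from its median); it is the shift's spread that the margin measures: how near either level comes to the true value is another matter. Worked on this step, 4.3 kcal/mol less 1.7 kcal/mol makes 2.6 kcal/mol, against 2.2 kcal/mol at B3LYP-D3(BJ)/def2-TZVP; 0.4 kcal/mol apart, inside the margin.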